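Start with what the drawing itself can vouch for, the groups on and next to the atoms that react: `[cH:5]1[cH:8][n:2][n:9][cH:1][n:10]1.CC[C:4](C)=[CH2:7]>>CC[C@@:4]1(C)[C@H:8]2[CH:5]=[N:10][C@H:1]([N:9]=[N:2]2)[CH2:7]1`. The step drawn here, read from left to right, is a Diels-Alder reaction of an azine with an alkene.

The ring partner, `[cH:5]1[cH:8][n:2][n:9][cH:1][n:10]1`, is a six-membered ring of three carbons and three nitrogens. C1 carries one hydrogen and stands between N9 and N10. C8 also carries one hydrogen, and its neighbours are N2 and C5. The alkene partner, `[CH2:7]=[C:4](C)CC`, has its double bond between C4 and C7. C7 is a methylene end with two hydrogens and no other group. C4 carries a methyl group and an ethyl group.

Which bonds have to change? Two bonds form, C8-C4 and C1-C7, so each end of the alkene is joined to one ring carbon. C4-C7 drops to a single bond. N2-N9 rises to a double bond, and so does C5-N10. In the drawn product, C1 and C8 are linked by three bridges of two atoms each: C7 and C4, N9 and N2, N10 and C5.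

What does the drawing leave open? It shows the two ends of the step and nothing between them. It gives no height, no position of a saddle point and no sequence for the two new bonds.

What would a forecaster make of these structures alone? The forecaster reasoned that C1 would be the natural acceptor end of the ring, with a nitrogen on each side. It expected C7 to be the nucleophilic end of the alkene. The forecaster thought C4 would be less willing to bond, with two alkyl groups on it. C1-C7 should therefore change before C8-C4. The forecaster argued that an alkene with only alkyl groups would be mildly electron-rich, and that the ring would have to give up its stabilised state. From this it inferred a value for the barrier. The transition state should lie midway along the path, with both bonds partly formed there. The whole path should pass one saddle point in a single stage.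

Those are claims, and each needs a number to test it. What has to be known next is where the atoms of the two new bonds stand on the path, and at what energy.

What follows is electronic energy at B3LYP-D3(BJ)/def2-SVP in the gas phase wherever nothing else is named, with each barrier counted from the complex of the two partners. The charges are IAO charges and the bond orders are of Wiberg's kind, in the IAO basis.

Look at the two pairs of carbons near the start of the stretch. 3% into the stretch of the path in which the bonds change, the electronic energy at B3LYP-D3(BJ)/def2-SVP in the gas phase stands at 9.6 kcal/mol above the complex of the two partners; C8-C4 is 2.72 Å long (bond order 0.04), C1-C7 is 2.56 Å long (0.07).

The next thing a sceptic asks for is the height of the saddle point ahead. The calculation gives a 22.2 kcal/mol barrier in electronic energy above the complex of the two partners at B3LYP-D3(BJ)/def2-SVP in the gas phase. Beside it stands a 24.4 kcal/mol barrier in electronic energy above the complex of the two partners at ωB97M-V/def2-TZVP//B3LYP-D3(BJ)/def2-SVP in the gas phase. On that height, the blind forecast of 26.0 kcal/mol for the barrier in electronic energy above the complex of the two partners at B3LYP-D3(BJ)/def2-SVP in the gas phase was 3.8 kcal/mol too high.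

Is there more than one saddle point to pass? The blind forecast that the path would run in one stage holds: the path has a single stage.

Where on the stretch does that saddle point stand? The transition state comes at 52% of the stretch of the path in which the bonds change. The blind forecast that the transition state would be central holds: judged by how far the bond changes have come, the transition state is central.

Now the two pairs of carbons again. Do they change in one movement or one after the other? That question needs a measure for each bond separately. C8-C4 is half changed at 62% of the stretch of the path in which the bonds change. C1-C7 is half changed at 54% of that stretch. The sequence: the blind forecast that C1-C7 would change before C8-C4 along the path has the numbers leaning in its favour: they put C1-C7 ahead, though not by enough on every measure for a firm call.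

One more place needs a look, the far side of the saddle point. What do the two new bonds look like there, and where does the energy stand? 97% into the stretch of the path in which the bonds change, the electronic energy at B3LYP-D3(BJ)/def2-SVP in the gas phase stands at 1.1 kcal/mol below the complex of the two partners; C8-C4 is 1.77 Å long (bond order 0.82), C1-C7 is 1.61 Å long (0.92). At 97% of that stretch the path is not yet at its end: the energy there lies 6.7 kcal/mol above the minimum at the product end of the path. The calculation finds a reaction energy of -7.8 kcal/mol in electronic energy between the minima at the two ends of the path at B3LYP-D3(BJ)/def2-SVP in the gas phase. B3LYP-D3(BJ)/def2-SVP puts this step's reaction energy too high: on the same geometries ωB97M-V/def2-TZVP gives -13.4 kcal/mol.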